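`O=C(C(F)(F)F)[CH:1]=[CH2:4].C[C:10](=[O:9])[O:8][OH:6]>>O=C(C(F)(F)F)[C@H:1]1[CH2:4][O:6]1.C[C:10]([OH:9])=[O:8]`

`O=C(C(F)(F)F)[CH:1]=[CH2:4].FC(F)(F)[C:10](=[O:9])[O:8][OH:6]>>O=C(C(F)(F)F)[C@H:1]1[CH2:4][O:6]1.FC(F)(F)[C:10]([OH:9])=[O:8]`

The two reactions shown share their class: either one, taken from left to right as drawn, is an epoxidation of an alkene by a peracid (the Prilezhaev reaction).

The single change between the two structures is the group on C10: a methyl group in the methyl member, a trifluoromethyl group in the trifluoromethyl member. Left-hand side, both members: a vinyl ketone, with the double bond C4-C1 and the ketone carbon on C1, plus a peracid. In the peracid, C10 carries O9 as its carbonyl oxygen and O8 as a singly bound oxygen; O8 is bound to O6, and O6 carries H6. That's peracetic acid in the methyl member and its trifluoro analogue in the trifluoromethyl member. Right-hand side: an epoxide bearing the ketone, plus a carboxylic acid, which is acetic acid in the methyl member and trifluoroacetic acid in the trifluoromethyl member. The epoxide is a three-membered ring.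

Bond bookkeeping, same for both: C4-O6, C1-O6 and H6-O9 form; O6-H6 and O6-O8 break. C4-C1 drops to a single bond, O8-C10 rises to a double bond, and C10-O9 drops to a single bond.

Where the varied group sits: on C10, on both sides. C10 is itself an atom whose bonds change, through O8-C10 and C10-O9, and O8 and O9 are its neighbours. On the right-hand side the group stands in the acid, a separate molecule from the ring holding C1, C4 and O6.

Right-hand side less left-hand side, taken between the separate, relaxed molecules of the two sides: that is either member's reaction energy; the four reaction energies are electronic energies, computed for the gas phase; which member has the lower, that is the more negative, reaction energy is said only for differences above 1.0 kcal/mol; reactants and products keep the structures optimised at B3LYP-D3(BJ)/def2-SVP, at whichever level their energy is computed.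

At B3LYP-D3(BJ)/def2-SVP the reaction energy of the methyl member is -42.6 kcal/mol and that of the trifluoromethyl member -46.1 kcal/mol: the trifluoromethyl member is lower in reaction energy by 3.5 kcal/mol.

At ωB97M-V/def2-TZVP the methyl member shows a reaction energy of -44.9 kcal/mol, the trifluoromethyl member one of -48.4 kcal/mol; the trifluoromethyl member's reaction energy is the lower of the two, by 3.5 kcal/mol.

The trifluoromethyl member's reaction energy less the methyl member's equals the energy of an exchange on paper, in which the trifluoromethyl member's reaction runs forwards and the methyl member's backwards.

From B3LYP-D3(BJ)/def2-SVP to ωB97M-V/def2-TZVP, -2.3 kcal/mol is the shift of the methyl member's reaction energy and -2.3 kcal/mol that of the trifluoromethyl member's; the difference is -3.5 kcal/mol both times: unchanged to the tenth.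

The count for this class covers 570 pairs built from 412 reactions: a pair's difference changes by a median of 0.2 kcal/mol, against 1.8 kcal/mol for a reaction energy alone, both as sizes; in eight pairs out of ten the change is 0.5 kcal/mol or less; a lower member is named at B3LYP-D3(BJ)/def2-SVP in 314 pairs; at ωB97M-V/def2-TZVP that member stays lower in 289, gives way in none, and the call is too close in 25; this pair is part of that count.

If a further pair from the class is to be judged, the difference at ωB97M-V/def2-TZVP can be put equal to the one at B3LYP-D3(BJ)/def2-SVP, a rule that is off by 0.5 kcal/mol or less eight times out of ten; in 289 of the 314 ranked pairs the lower member stays the same; for a single reaction energy the median shift is 1.8 kcal/mol, two times the difference's 0.2 kcal/mol or more; the 0.5 kcal/mol reflects how the differences scatter, not how accurate either level is.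

In this pair the difference is the same to the tenth at both settings, within the rule's 0.5 kcal/mol; and the trifluoromethyl member keeps the lower reaction energy from B3LYP-D3(BJ)/def2-SVP to ωB97M-V/def2-TZVP.

How often such an estimate holds was counted on some computed cases of the class; for further cases it may hold less often.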